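Two bonds have to break in `CC[C@H]1[C@H]([N+](=O)[O-])[C@@:5]2(C)[N:7]=[CH:4][C@@H:2]1[N:6]=[N:8]2>>CC[C@H]1[C@H]([N+](=O)[O-])[C:5](C)=[N:7][CH:4]=[CH:2]1.[N:6]#[N:8]`, C5-N8 and N6-C2, and no bond forms between atoms that start apart. Four bonds change order: C5-N7 and C2-C4 rise to double bonds, N8-N6 rises to a triple bond, and C4-N7 drops to a single bond.

What does the reactant look like? `CC[C@@H]1[C@@H:2]2[CH:4]=[N:7][C@@:5](C)([N:8]=[N:6]2)[C@H]1[N+](=O)[O-]` is bicyclic, with C5 and C2 as its bridgeheads. Three bridges of two atoms each join them. One bridge is N7 and C4, linked by a double bond. One is N8 and N6, also linked by a double bond. The third is a pair of saturated carbons: the one bearing the nitro group is attached to C5, and the one bearing the ethyl group is attached to C2. C5 also carries a methyl group.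

What leaves? The bridge of N8 and N6 departs whole as `N#N`, a molecule of dinitrogen.

What stays behind? The six-membered ring `CC[C@@H]1[CH:2]=[CH:4][N:7]=[C:5](C)[C@H]1[N+](=O)[O-]` remains, made of C5, N7, C4, C2 and the two saturated carbons. This ring is already present in the reactant, formed by two of the bridges and the bridgeheads. In the product its two double bonds are C5-N7 and C2-C4, linked through the C4-N7 single bond. The methyl, nitro and ethyl groups stay on their carbons, and no hydrogen moves.

What happens at the bridgeheads? C5 has four neighbours in the reactant: the methyl carbon, the nitro-bearing carbon, N7 and N8. In the product it has three. C2 likewise has four, namely C4, N6, the ethyl-bearing carbon and its hydrogen, and in the product it has three.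

How high does the saddle point on this path stand above the reactant minimum?

No structure was relaxed in a solvent: each number there rests on single points at the gas-phase geometries and is set against the gas phase; energies are electronic, at B3LYP-D3(BJ)/def2-SVP, the barrier counted from the minimum at the reactant end of the path; 0.5 kcal/mol or less counts as about the same. The calculation finds a barrier of 6.4 kcal/mol in the gas phase. With the conductor-like model, acetonitrile raises the barrier by 2.1 kcal/mol; toluene raises it by 1.1 kcal/mol. With SMD, acetonitrile raises the barrier by 2.5 kcal/mol; toluene raises it by 1.1 kcal/mol. The conductor-like model and SMD lie within 0.5 kcal/mol of each other in the barrier, for each solvent.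

By charge is meant the IAO charge. The labelled atoms are, as drawn, the bridgeheads C5 and C2, the ring atoms C4 and N7, and the bridge nitrogens N6 and N8; at them C5-N8 and N6-C2 break, C5-N7 and C2-C4 rise to double bonds, N8-N6 rises to a triple bond, and C4-N7 drops to a single bond. At the transition state the labelled atoms bear about as much charge, signs aside, as at the reactant end of the path. In every 100 steps computed alike whose labelled atoms bear about as much charge, signs aside, at the transition state, acetonitrile in the conductor-like model lowers the barrier in 51, raises it in 16 and leaves it about the same in 33: this step belongs to the 16 with the higher barrier; in SMD acetonitrile raises this step's barrier.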